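In the step `C1CC12[CH:7]=[CH:8][CH:5]=[CH:6]2.C1CC([CH:1]=[O:9])C1>>C1CC([C@H:1]2[C@@H:7]3C4(CC4)[C@@H:6]([CH:5]=[CH:8]3)[O:9]2)C1` two bonds have to be made, C7-C1 and C6-O9. C7-C8 drops to a single bond, C5-C6 drops to a single bond and C1-O9 drops to a single bond, while C8-C5 rises to a double bond. The five-membered ring of the diene `[CH:8]1=[CH:7]C2([CH:6]=[CH:5]1)CC2` holds C7, C8, C5, C6 and a spiro carbon, which also belongs to a three-membered ring; C7 and C6 are both bound to that spiro carbon. The aldehyde `[O:9]=[CH:1]C1CCC1` brings C1 and O9, with a cyclobutyl group on C1. In the product `[CH:8]1=[CH:5][C@H:6]2[O:9][C@@H:1](C3CCC3)[C@@H:7]1C21CC1` the spiro carbon bridges C7 and C6, and C1 and O9 span the same two atoms. The step drawn here, read from left to right, is a hetero-Diels-Alder reaction of a diene with a heterodienophile.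

The saddle point and the minima on both sides were optimised at B3LYP-D3(BJ)/def2-SVP in gas phase, and the other two levels, B3LYP/def2-SVP and B3LYP-D3(BJ)/6-31G(d), are single points on those structures. At the saddle point the reacting atoms form a ring of six atoms, and the transition state is endo. How far does the barrier depend on the level at which the energy is taken? Which way does each change of level move it? And what of the reaction energy? Throughout, energies are given in electronic energy at B3LYP-D3(BJ)/def2-SVP in the gas phase and a barrier is counted from the separated molecules, unless something else is named.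

Take the two single points in turn. Going from B3LYP-D3(BJ)/def2-SVP to B3LYP/def2-SVP//B3LYP-D3(BJ)/def2-SVP, in electronic energy in the gas phase, raises the barrier, counted from the separated molecules, by 8.2 kcal/mol. For the remaining level, going from B3LYP-D3(BJ)/def2-SVP to B3LYP-D3(BJ)/6-31G(d)//B3LYP-D3(BJ)/def2-SVP, in electronic energy in the gas phase, moves the barrier, counted from the separated molecules, by 0.6 kcal/mol: the two values count as about the same.

The barriers themselves come in the same order of levels, headed by the geometry's own. One set of structures, the saddle point and the minima on both sides as optimised at B3LYP-D3(BJ)/def2-SVP, gives a barrier in electronic energy above the separated molecules in the gas phase of 19.0 kcal/mol at B3LYP-D3(BJ)/def2-SVP, 27.2 kcal/mol at B3LYP/def2-SVP and 18.4 kcal/mol at B3LYP-D3(BJ)/6-31G(d).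

Now the two sides of the step, the relaxed diene and aldehyde against the relaxed product. The geometry's own level returns a -5.2 kcal/mol reaction energy in electronic energy between the separate, relaxed molecules of the two sides at B3LYP-D3(BJ)/def2-SVP in the gas phase. Next stands a 2.6 kcal/mol reaction energy in electronic energy between the separate, relaxed molecules of the two sides at B3LYP/def2-SVP//B3LYP-D3(BJ)/def2-SVP in the gas phase. The remaining single point comes to a -5.1 kcal/mol reaction energy in electronic energy between the separate, relaxed molecules of the two sides at B3LYP-D3(BJ)/6-31G(d)//B3LYP-D3(BJ)/def2-SVP in the gas phase.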